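Five atoms form the ring in which the bonds change at the saddle point of `CCC/[C:7](C)=[S+:3]/[O-:5].[CH:9]#[CH:8]>>CCC[C@:7]1(C)[S:3][O:5][CH:8]=[CH:9]1`: C7, S3 and O5 from one reactant, C8 and C9 from the other.

What does each reactant bring? The sulfur reactant brings a chain of three atoms. C7 carries a methyl group and a propyl group and stands in a double bond to S3. S3 bears a formal positive charge and holds O5 by a single bond, and O5 bears a formal negative charge. The other reactant is acetylene: C8 and C9 joined by a triple bond, each with one hydrogen.

Which atoms join? The ends of the chain are C7 and O5, and the two carbons of acetylene stand opposite them. Two bonds form, C7-C9 and O5-C8, so a chain of three atoms adds across a unit of two.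

What becomes of the bonds already there? C7-S3 drops to a single bond. C8-C9, a triple bond in acetylene, is a double bond in the product as drawn. S3 and O5 are joined by a single bond in both drawings, and the formal charges on them are gone in the product. The methyl group, the propyl group and the two hydrogens stay where they are.

What does the product look like? It is a neutral five-membered ring, with the atoms in the order C7, S3, O5, C8, C9. S3 ends with two single bonds, one to C7 and one to O5. C7 carries four different neighbours, the methyl group, the propyl group, S3 and C9, and is a stereocentre in the drawing.

How high is the barrier for this step?

Energies are electronic, at B3LYP-D3(BJ)/def2-SVP; the barrier is counted from the complex of the two partners; each number in a solvent rests on single points at the gas-phase geometries and is set against the gas phase; 0.5 kcal/mol or less counts as about the same. The calculation gives this step a barrier of 21.6 kcal/mol in the gas phase.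

Acetonitrile raises the barrier by 1.2 kcal/mol in the conductor-like model and raises it by 0.5 kcal/mol in SMD: the second counts as about the same as in the gas phase. Toluene raises the barrier by 0.7 kcal/mol in the conductor-like model and raises it by 0.1 kcal/mol in SMD: the second counts as about the same as in the gas phase. In the conductor-like model the barrier comes out about the same in acetonitrile and in toluene: 0.5 kcal/mol apart.

What of the charge on the reacting atoms?

Charges are IAO charges. The labelled atoms are C7, S3 and O5 of the sulfur reactant and C8 and C9 of acetylene, and at them C7-C9 and O5-C8 form, C7-S3 drops to a single bond and C8-C9 drops to a double bond. At the transition state the labelled atoms bear 0.43 e less charge, signs aside, than at the reactant end of the path. Of every 100 steps computed alike whose labelled atoms bear over 0.10 e less charge, signs aside, at the transition state, acetonitrile in the conductor-like model lowers the barrier in 30, leaves it about the same in 35 and raises it in 35: this step is one of the 35 with the higher barrier; in SMD acetonitrile leaves this step's barrier about the same.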